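`CC(C)C[C@@:9]1([N:5](C)C)[N:1]=[N:3]1`

The ring carbon C9 of `CC(C)C[C@@:9]1([N:5](C)C)[N:1]=[N:3]1` bears two groups and no hydrogen: an isobutyl group, attached through its methylene carbon, and a dimethylamino group, attached through N5, which carries two methyl groups. The methylene carbon next to C9 leads on to a carbon with two methyl groups of its own. C9 is also bonded to N1 and N3, which are joined to each other by a double bond, and these three atoms make up a three-membered ring. Neither N1 nor N3 carries any other substituent. The reaction as drawn is `CC(C)C[C@@:9]1([N:5](C)C)[N:1]=[N:3]1>>CC(C)C[C:9][N:5](C)C.[N:1]#[N:3]`. The step drawn here, read from left to right, is a loss of dinitrogen from a diazirine to a carbene. Two bonds break, C9-N1 and C9-N3, both of them ring bonds at the same carbon, and the ring opens. N1 and N3 leave as `[N:1]#[N:3]`, in which N1-N3 is drawn as a triple bond. What is new in `CC(C)C[C:9][N:5](C)C` is the state of C9: it bears just two bonds, one to the methylene carbon and one to N5. Counted from the reactant at its lowest located minimum: electronic energies, gas phase, geometries from B3LYP-D3(BJ)/def2-SVP throughout. Between B3LYP/def2-SVP and B3LYP-D3(BJ)/def2-SVP this step's barrier moves by +0.3 kcal/mol: from 16.7 kcal/mol to 17.0 kcal/mol. For that change the class's median is -0.2 kcal/mol over 57 steps computed alike; eight of ten lie between -0.9 kcal/mol and +0.7 kcal/mol; this step lies inside that span. In the median the class hardly moves, by -0.2 kcal/mol: what matters is the allowance; take the barrier at B3LYP/def2-SVP of a next step computed alike and add the median of its class; the barrier at B3LYP-D3(BJ)/def2-SVP should lie within 0.9 kcal/mol of that: eight of ten or more of the counted steps lay inside. Left as it stands, this step's 16.7 kcal/mol at B3LYP/def2-SVP lies 0.3 kcal/mol from its barrier at B3LYP-D3(BJ)/def2-SVP; the sum with the median, 16.5 kcal/mol, is 0.5 kcal/mol off, within the allowance; for this one step adding the median widens the miss. This step is one of the 57 steps counted.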